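`CC(=O)OC[C:4]1=[CH:6][C@H:1](C)[S:7](=O)(=O)[CH2:3]1`

Both rings are five-membered and hold a sulfur, S7, carrying two oxygens, between C1 and C3. C1 bears a methyl group, C3 is a methylene, and a double bond joins C4 to C6. In `CC(=O)OC[C:4]1=[CH:6][C@H:1](C)[S:7](=O)(=O)[CH2:3]1` C4 carries an acetoxymethyl group; in `CC(=O)O[C:4]1=[CH:6][C@H:1](C)[S:7](=O)(=O)[CH2:3]1` it carries an acetoxy group, with the ester oxygen bonded straight to C4. That is the one change, and it sits on the ring carbon bonded to C3 and C6.

What happens in the step? C1-S7 and C3-S7 break, and sulfur dioxide leaves. C1-C6 rises to a double bond, C4-C3 rises to a double bond, and C6-C4 drops to a single bond.

What might the change do? The forecaster reasoned that the ester oxygen on C4 would pull electron density inductively from C3. In the forecaster's view the carbons releasing sulfur would carry partial positive character. The forecaster argued that this pull should make the loosening of C3-S7 costlier. The forecaster judged that conjugation of the oxygen with the double bond would offer no compensating stabilization. One methylene away from C4, the ester of the other member should act as a weakly polar alkyl group. The forecaster expected the acetoxymethyl member to have the lower barrier and put a figure on the gap.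

Barriers are counted from the reactant at its lowest located minimum; unless something else is named they are given in electronic energy, in the gas phase, at ωB97M-V/def2-TZVP//B3LYP-D3(BJ)/def2-SVP. The blind forecast that the acetoxymethyl member would have the lower barrier holds: the barrier in electronic energy above the reactant at its lowest located minimum at ωB97M-V/def2-TZVP//B3LYP-D3(BJ)/def2-SVP in the gas phase for the acetoxymethyl member, 30.7 kcal/mol, is lower than that for the acetoxy member, 32.3 kcal/mol. Concerning the gap, the blind forecast of 1.5 kcal/mol for the gap by which the acetoxymethyl member would lie below the other, both barriers taken in electronic energy above the reactant at its lowest located minimum at ωB97M-V/def2-TZVP//B3LYP-D3(BJ)/def2-SVP in the gas phase, came out 0.1 kcal/mol too small, which counts as a hit.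

What separates the two barriers? Set side by side, the barrier in electronic energy above the reactant at its lowest located minimum at ωB97M-V/def2-TZVP//B3LYP-D3(BJ)/def2-SVP in the gas phase of the acetoxy member lies 1.6 kcal/mol above that of the acetoxymethyl member. For comparison, the barrier in electronic energy above the reactant at its lowest located minimum at B3LYP-D3(BJ)/def2-SVP in the gas phase for the acetoxy member, 19.2 kcal/mol, is higher than that for the acetoxymethyl member, 16.2 kcal/mol.

What do the two transition states look like? The group on C4 stands one bond from C3. The breaking bond to ask about next is C3-S7. C3-S7 at the transition state of the acetoxymethyl member, 2.22 Å, is longer than that bond at the transition state of the acetoxy member, 2.15 Å. The other breaking bond is C1-S7. C1-S7 at the transition state of the acetoxymethyl member, 2.40 Å, is shorter than that bond at the transition state of the acetoxy member, 2.45 Å. Within each member, C1-S7 at the transition state of the acetoxymethyl member, 2.40 Å, is longer than C3-S7, 2.22 Å, and C3-S7 at the transition state of the acetoxy member, 2.15 Å, is shorter than C1-S7, 2.45 Å.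

How far have the two bonds changed? By bond order is meant the Wiberg bond order in the IAO basis, at B3LYP-D3(BJ)/def2-SVP. The two members are about the same in the share of its change in bond order that C1-S7 has made and the share of its change in bond order that C3-S7 has made, all at the transition state.

Where on the path does the saddle point stand? The transition state is central in both members.

Where does the step end? It ends at an open diene and sulfur dioxide, with `C=C(/C=C/C)COC(C)=O` from the one ring and `C=C(/C=C/C)OC(C)=O` from the other. The reaction energy in electronic energy between the separate, relaxed molecules of the two sides at ωB97M-V/def2-TZVP//B3LYP-D3(BJ)/def2-SVP in the gas phase for the acetoxymethyl member, 17.7 kcal/mol, and that for the acetoxy member, 17.0 kcal/mol, are about the same.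

Does the barrier go along with the C3-S7 distance in this pair?

In this pair the lower barrier in electronic energy above the reactant at its lowest located minimum at ωB97M-V/def2-TZVP//B3LYP-D3(BJ)/def2-SVP in the gas phase goes with the longer C3-S7 distance at the transition state.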